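Bonds to make and break: in `Cc1ccc(/[CH:5]=[CH:8]/[CH2:2][Si:6](F)(F)F)cc1>>Cc1ccc([C@H:5]([CH:8]=[CH2:2])[Si:6](F)(F)F)cc1`, Si6-C5 forms and Si6-C2 breaks. Silicon, with its three fluorines, moves from C2 to C5 in one step of the drawing. The double bond shifts with it: C2-C8 rises to a double bond and C8-C5 drops to a single bond. C5 starts as a carbon of the double bond and ends up bonded to Si6, C8, a hydrogen and the 4-methylphenyl ring.

Now the one change. The second reaction is `CC(=O)/[CH:5]=[CH:8]/[CH2:2][Si:6](F)(F)F>>CC(=O)[C@@H:5]([CH:8]=[CH2:2])[Si:6](F)(F)F`. The labels mean the same atoms in both drawings, and the only difference is the group on C5: the 4-methylphenyl ring in one member, acetyl in the other. C5 is an atom that gets a new bond, Si6-C5, and the group sits directly on it. C2, where Si6-C2 breaks, lies on the other side of C8.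

Open questions for later me. What does the swap do to the barrier? Does anything at the transition state differ at the bond on C5, or at the bond on C2? Where does each member end up?

Energies: unless something else is named, barriers are counted from the minimum at the reactant end of the path and given in electronic energy, in the gas phase, at ωB97M-V/def2-TZVP//B3LYP-D3(BJ)/def2-SVP. For the barrier itself, from the 4-methylphenyl member to the acetyl member the barrier in electronic energy above the minimum at the reactant end of the path at ωB97M-V/def2-TZVP//B3LYP-D3(BJ)/def2-SVP in the gas phase goes down by 5.3 kcal/mol, from 47.5 kcal/mol to 42.2 kcal/mol.

Next, the two saddle points. By bond order is meant the Wiberg bond order in the IAO basis, at B3LYP-D3(BJ)/def2-SVP. The group sits on C5. The bond to look at next is Si6-C5, then Si6-C2. How long is each, and how far has each come, in the two members? The two members are about the same in the Si6-C5 distance, the Si6-C2 distance, the mean share of their change in bond order that the two forming and breaking bonds have made and the synchronicity, all at the transition state. On position along the path, the transition state is central in both members. Within the acetyl structure, Si6-C5 at the transition state of the acetyl member, 2.21 Å, and Si6-C2, 2.19 Å, are about the same.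

Which of the two bonds has come further inside each member? Si6-C2 is further along than Si6-C5 at the transition state of the 4-methylphenyl member, and Si6-C2 is further along than Si6-C5 at the transition state of the acetyl member.

A note on shape for the acetyl member: its transition state is s-cis, with the oxygen of the non-reacting carbonyl group on C5 on the same side of its bond to C5 as the double bond C8-C5.

Now the product end of the path. The reaction energy in electronic energy between the minima at the two ends of the path at ωB97M-V/def2-TZVP//B3LYP-D3(BJ)/def2-SVP in the gas phase for the 4-methylphenyl member, 5.3 kcal/mol, is higher than that for the acetyl member, 4.1 kcal/mol.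

How far does the effect hang on the method? The 4-methylphenyl member has a barrier of 47.2 kcal/mol in electronic energy above the minimum at the reactant end of the path at B3LYP-D3(BJ)/def2-SVP in the gas phase for the 4-methylphenyl member. The acetyl member has a barrier of 41.6 kcal/mol in electronic energy above the minimum at the reactant end of the path at B3LYP-D3(BJ)/def2-SVP in the gas phase for the acetyl member.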